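`C[Si](C)(C)[C:1]1=[CH:4][C@@:8]2(C)[N:5]=[N:9][C@@H:2]1[N:6]=[N:10]2`

Note to self: read the groups first. C8 carries a methyl group, C2 carries a hydrogen, and the trimethylsilyl group sits on C1, the neighbour of C2. C4 carries a hydrogen and is the neighbour of C8. So C8 and C2 are the two bridgeheads, and three bridges link them: C4 and C1, N5 and N9, N10 and N6.

The whole step as drawn: `C[Si](C)(C)[C:1]1=[CH:4][C@@:8]2(C)[N:5]=[N:9][C@@H:2]1[N:6]=[N:10]2>>C[Si](C)(C)[c:1]1[cH:2][n:9][n:5][c:8](C)[cH:4]1.[N:6]#[N:10]`.

The step drawn here, read from left to right, is a retro-Diels-Alder loss of dinitrogen from the bicyclic adduct of an azine and an alkyne.

Two bonds break, C8-N10 and N6-C2, and N6 and N10 leave as a pair. C8-C4 and C2-C1 stay in the ring, and so do C8-N5 and C2-N9.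

The forecaster expected an early transition state because the step should release so much energy. It reasoned that no stable intermediate should lie on the way, and it expected a single stage through one saddle. It expected C8-N10 to stretch ahead of N6-C2 because the methyl group on C8 should help carry partial radical or cationic character there. The forecaster guessed its barrier from the weakness of the two carbon-nitrogen bonds and from the payoff of the new ring.

Now the conventions, before any energy: unless something else is named, an energy here is an electronic energy at B3LYP-D3(BJ)/def2-SVP in the gas phase and a barrier is counted from the minimum at the reactant end of the path. Bond orders are Wiberg bond orders in the IAO basis and charges are IAO charges.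

Where does the transition state lie? The transition state is reached at 15% of the stretch of the path in which the bonds change.

The atoms to watch are C8 and C2, with N10 on C8 and N6 on C2. At 15% of the stretch of the path in which the bonds change, the electronic energy at B3LYP-D3(BJ)/def2-SVP in the gas phase is 1.3 kcal/mol above the minimum at the reactant end of the path, with C8-N10 at 1.70 Å (bond order 0.68), N6-C2 at 1.68 Å (0.71).

How high is the climb? It comes out as a barrier of 2.2 kcal/mol in electronic energy above the minimum at the reactant end of the path at ωB97M-V/def2-TZVP//B3LYP-D3(BJ)/def2-SVP in the gas phase. The path's own figure is a barrier of 1.3 kcal/mol in electronic energy above the minimum at the reactant end of the path at B3LYP-D3(BJ)/def2-SVP in the gas phase. The blind forecast of 14.0 kcal/mol for the barrier in electronic energy above the minimum at the reactant end of the path at B3LYP-D3(BJ)/def2-SVP in the gas phase came out 12.7 kcal/mol too high.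

How far along are the two breaking bonds at the saddle? The blind forecast that the transition state would be early holds: the two breaking bonds have made 23% of their change in bond order at the transition state, on average: by that measure (under 40% early, over 60% late) it is early; where it lies on the way, in per cent of the stretch, is another measure.

Do C8-N10 and N6-C2 change one after the other? The blind forecast that C8-N10 would change before N6-C2 along the path does not hold: along the path C8-N10 and N6-C2 change together. Bond by bond, C8-N10 reaches half of its change at 32% of the stretch of the path in which the bonds change, and N6-C2 reaches half of its change at 33% of that stretch.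

How many stages does the path run through? The blind forecast that the path would run in one stage holds: the path has a single stage.

The next atoms to look at are N10 and N6, the pair bound for dinitrogen. At 98% of the stretch of the path in which the bonds change, the electronic energy at B3LYP-D3(BJ)/def2-SVP in the gas phase is 42.1 kcal/mol below the minimum at the reactant end of the path, with C8-N10 at 2.42 Å (bond order 0.05), N6-C2 at 2.45 Å (0.05). The path goes on beyond the point at 98% of that stretch: the energy there is still 17.4 kcal/mol above the minimum at the product end of the path. The whole step comes to a reaction energy of -59.5 kcal/mol in electronic energy between the minima at the two ends of the path at B3LYP-D3(BJ)/def2-SVP in the gas phase.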